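Which bonds have to be made and broken in this step, and what barrier does it have: `C1CC[CH:1]=[N+:8]([O-:3])C1.C[N:6]=[CH2:2]>>C[N:6]1[C@H:1]2CCCC[N:8]2[O:3][CH2:2]1`?

The step drawn here, read from left to right, is a 1,3-dipolar cycloaddition of a nitrone to an imine.

Two bonds have to be made: C1-N6 and O3-C2. Nothing breaks outright as drawn: C1-N8 drops to a single bond, and N6-C2 drops to a single bond.

Now take each molecule in turn. The nitrone `[O-:3][N+:8]1=[CH:1]CCCC1` is a ring of six atoms: N8, C1 and four methylene groups. C1 bears one hydrogen, is doubly bonded to N8, and has a ring methylene as its other neighbour. N8 carries a formal positive charge and has three neighbours: C1, a ring methylene and O3. O3 carries a formal negative charge and is bonded to N8 alone.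

The imine `[CH2:2]=[N:6]C` is an open chain. C2 is a methylene end, doubly bonded to N6, and N6 bears a methyl group.

The reacting unit of the nitrone is the chain C1, N8, O3, with C1 and O3 as its ends. The reacting unit of the imine is the pair N6 and C2. C1 meets N6, and O3 meets C2. The transition state is exo, and at the saddle point the reacting atoms form a ring of five atoms.

The product `C[N:6]1[CH2:2][O:3][N:8]2CCCC[C@H:1]12` holds a new ring of five atoms, made up of N6, C1, N8, O3 and C2, and it shares the atoms C1 and N8 with the old ring of six. The formal charges on N8 and O3 are gone. C1 is now a stereocentre bearing hydrogen, N6, N8 and a ring methylene. N6 keeps its methyl group, and C2 now stands between N6 and O3.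

Gas phase, electronic energies, barriers from the separated molecules; the geometries come from B3LYP-D3(BJ)/def2-SVP.

4.9 kcal/mol at B3LYP-D3(BJ)/def2-SVP, 9.6 kcal/mol at B3LYP-D3(BJ)/def2-TZVP: this step's barrier moves by +4.7 kcal/mol between the two.

Eight of ten of the 47 steps of its class computed alike show a move between +4.0 kcal/mol and +6.0 kcal/mol, with a median of +5.0 kcal/mol: this step lies inside that span.

A next step of this class computed alike: its barrier at B3LYP-D3(BJ)/def2-SVP plus the class's median, give or take 1.0 kcal/mol, is what to expect at B3LYP-D3(BJ)/def2-TZVP: it held in eight of ten or more of these steps.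

This step's own sum, 9.9 kcal/mol, misses its barrier at B3LYP-D3(BJ)/def2-TZVP by 0.3 kcal/mol: within the allowance; taken as it is, the barrier at B3LYP-D3(BJ)/def2-SVP misses that at B3LYP-D3(BJ)/def2-TZVP by 4.7 kcal/mol; this step is one of the 47 steps counted.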